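`C[N:1]([SiH3:2])[C:4](C1CCCC1)=[O:9]`

Si2-O9 and Si2-N1 are the two bonds at issue in `C[N:1]([SiH3:2])[C:4](C1CCCC1)=[O:9]>>C/[N:1]=[C:4](\C1CCCC1)[O:9][SiH3:2]`. The step drawn here, read from left to right, is a 1,3-shift of a silyl group from nitrogen to oxygen. The two molecules are isomers, and neither carries a formal charge. The reactant, `C[N:1]([SiH3:2])[C:4](=[O:9])C1CCCC1`, is an amide with a silyl group on its nitrogen. N1 bears three substituents: a methyl group, the silyl group through Si2, and the carbonyl carbon C4. Si2 carries three hydrogens. C4 is double-bonded to O9, which is bonded to C4 alone, and C4 also carries a cyclopentyl group, a saturated ring of five carbons joined through one ring carbon. The product, `C/[N:1]=[C:4](/[O:9][SiH3:2])C1CCCC1`, is a silyl imidate. Its new bond is Si2-O9, and Si2-N1 is gone: Si2 passes from N1 to O9. N1-C4 rises to a double bond, and C4-O9 drops to a single bond. In the product N1 has two partners, the methyl group and C4, and O9 has two, C4 and Si2. As drawn, the methyl group on N1 and O9 stand on opposite sides of the N1-C4 double bond, with the methyl group and the cyclopentyl group on one side. One set of geometries, optimised at B3LYP-D3(BJ)/def2-SVP, serves both levels; reaction energies are differences between the reactant and the product, each at its lowest located minimum; electronic energies in the gas phase are used throughout. At M06-2X/def2-TZVP this step's reaction energy is 3.6 kcal/mol; at ωB97M-V/def2-TZVP it is 4.3 kcal/mol; that is a shift of +0.7 kcal/mol. Within the class, over 198 counted steps, the median shift is +0.9 kcal/mol and eight of ten fall between +0.5 kcal/mol and +1.4 kcal/mol; among those counted, this step lies inside that span. For a further step of this class, the class's rule gives its reaction energy at ωB97M-V/def2-TZVP as the one at M06-2X/def2-TZVP plus 0.9 kcal/mol, with a margin of 0.5 kcal/mol (how far the span above reaches from its median); it is the shift's spread that the margin measures: how near either level comes to the true value is another matter. Applied to this step, the rule turns 3.6 kcal/mol into 4.5 kcal/mol (plus 0.9 kcal/mol); the value computed at ωB97M-V/def2-TZVP is 4.3 kcal/mol; 0.2 kcal/mol apart, inside the margin.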